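Which bonds have to be made and broken in `FC(F)(F)c1ccc(-c2cc[n:7][c:2]([N:3]=[N+:8]=[N-:9])c2)cc1>>FC(F)(F)c1ccc(-c2cc[n:7]3[n:9][n:8][n:3][c:2]3c2)cc1`, between which labelled atoms, and where does the barrier of this step stand at two levels of theory and among the steps of its class? The step drawn here, read from left to right, is an azide-tetrazole ring closure. One bond has to be made, N7-N9, and the drawing breaks none. The reactant is a pyridine ring whose ring nitrogen N7 is bonded to C2, and C2 carries an azide group through N3. That group is a row of three nitrogens, N3, N8 and N9, joined by double bonds as drawn, with a formal positive charge on the central N8 and a formal negative charge on the end atom N9. N7, C2, N3, N8 and N9 make an open chain of five atoms, and joining its two ends closes a ring. The ring carbon opposite N7 carries a phenyl ring with a trifluoromethyl group at its para position. The new N7-N9 bond closes a five-membered ring of four nitrogens and one carbon, fused to the six-membered ring through the shared atoms C2 and N7. N7 now bears three ring bonds, and N9 is bonded to N7 and N8, with both formal charges of the azide group gone. C2-N3, a single bond in the reactant, gains double-bond character. Geometries from B3LYP-D3(BJ)/def2-SVP; on them electronic energies in the gas phase, barriers from the reactant at its lowest located minimum. At M06-2X/def2-TZVP this step's barrier is 23.7 kcal/mol, at ωB97M-V/def2-TZVP 20.2 kcal/mol: a move by -3.5 kcal/mol. The moves of 430 steps computed alike in its class have the median -3.4 kcal/mol; eight of ten are found in the span from -3.6 kcal/mol to -2.9 kcal/mol: this step lies inside that span. What carries over to a next step computed alike is the barrier at M06-2X/def2-TZVP plus the class's median, with an allowance of 0.5 kcal/mol, as an estimate of the barrier at ωB97M-V/def2-TZVP: among the steps counted the allowance covered eight of ten or more. Left as it stands, this step's 23.7 kcal/mol at M06-2X/def2-TZVP lies 3.5 kcal/mol from its barrier at ωB97M-V/def2-TZVP; the sum comes to 20.3 kcal/mol with the median, 0.1 kcal/mol away: within the allowance. This step belongs to the 430 steps counted.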